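`C[Si](C)(C)[C:7]1=[CH:8][CH2:4][O:2][S@@:9](=O)[CH2:1]1`

Keep your eye on two bonds, C1-S9 and C4-O2, as you read this reaction: `C[Si](C)(C)[C:7]1=[CH:8][CH2:4][O:2][S@@:9](=O)[CH2:1]1>>C[Si](C)(C)[C:7]([CH:8]=[CH2:4])=[CH2:1].O=[S:9]=[O:2]`. The step drawn here, read from left to right, is a retro-hetero-Diels-Alder loss of sulfur dioxide from a sultine to a diene. What are you looking at on the left? The reactant is a six-membered ring, and you can walk round it from C1 through C7, C8, C4 and O2 to S9. S9 is the sulfur of the ring: it carries O2, C1 and an oxygen outside the ring, drawn with a double bond. C7 and C8 share the one double bond of the ring. C7 also bears a trimethylsilyl group, and C8 bears one hydrogen. C1 and C4 are both methylene carbons, C1 bonded to sulfur and C4 to oxygen. What has to happen? C1-S9 breaks and C4-O2 breaks, which cuts the ring in two places. Now look at the right. C1-C7 rises to a double bond, C8-C4 rises to a double bond, and C7-C8 drops to a single bond between them, which gives you an open diene with methylene ends at C1 and C4. And the sulfur? O2-S9 rises to a double bond, and S9 now bears two doubly bonded oxygens, in sulfur dioxide. B3LYP-D3(BJ)/def2-SVP for energies, geometries and harmonic frequencies alike, an ideal gas at 298.15 K and 1 atm; in this class one molecule passes through the saddle point, and barriers count from the reactant at its lowest located minimum. A free energy of activation holds more than the electronic barrier: the changes in zero-point energy and thermal enthalpy, and the entropy change times minus the temperature. The electronic barrier of this step, 19.5 kcal/mol, becomes 18.9 kcal/mol in free energy: the correction amounts to -0.6 kcal/mol. The class is counted over 324 steps: their median correction is -1.9 kcal/mol, and four in five of them fall between -2.3 kcal/mol and -1.2 kcal/mol; the step told here lies over that range. On a further step of the class take 1.9 kcal/mol off the electronic barrier and keep a margin of 0.7 kcal/mol: that held in at least four of five counted steps. Here: 17.6 kcal/mol with the median correction, 18.9 kcal/mol by the calculation: 1.3 kcal/mol apart, outside the margin.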